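`C[N+:2]([C-:1](F)[CH:3]=[CH2:7])=[CH2:5]>>C[N:2]1[C:1](F)=[CH:3][CH2:7][CH2:5]1`

`C[N+:2]([C-:1](Cl)[CH:3]=[CH2:7])=[CH2:5]>>C[N:2]1[C:1](Cl)=[CH:3][CH2:7][CH2:5]1`

Taken from left to right as drawn, the one reaction is a 1,5-electrocyclisation of a C-vinyl azomethine ylide and so is the other.

The single change between the two structures is the halogen on C1: fluorine in the fluoro member, chlorine in the chloro member. On the left-hand side of each reaction stands an open-chain ylide with a formal negative charge on C1 and a formal positive charge on N2; N2 is doubly bonded to the methylene end C5, and C3 is doubly bonded to the vinyl end C7. On the right-hand side stands a neutral ring of five atoms: N2, C1, C3, C7 and C5. In both members C5-C7 forms, the new bond that closes this ring. C1-C3 rises to a double bond. C3-C7 drops to a single bond, and N2-C5 drops to a single bond. The two formal charges are gone. The halogen stands on C1 on each side: on an atom whose bond to C3 changes, and two bonds from each of C5 and C7, the atoms of the new bond.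

Which member has the lower, that is the more negative, reaction energy is said only for differences above 1.0 kcal/mol; the level B3LYP-D3(BJ)/def2-SVP and electronic energy are common to the four reaction energies; the four numbers rest on the structures optimised in the gas phase; right-hand side less left-hand side, taken between the reactant and the product, each at its lowest located minimum: that is either member's reaction energy.

Taken in the gas phase, the reaction energy is -39.8 kcal/mol in the fluoro member's case and -37.5 kcal/mol in the chloro member's; the fluoro member's reaction energy is the lower of the two, by 2.3 kcal/mol.

The reaction energies in a conductor-like polarizable continuum model of toluene are -38.3 kcal/mol (the fluoro member) and -35.9 kcal/mol (the chloro member); the fluoro member's reaction energy is the lower of the two, by 2.4 kcal/mol.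

The chloro member's reaction energy less the fluoro member's equals the energy of an exchange on paper, in which the chloro member's reaction runs forwards and the fluoro member's backwards.

The step from the gas phase to the conductor-like model of toluene changes the reaction energy of the fluoro member by +1.5 kcal/mol and that of the chloro member by +1.6 kcal/mol: the difference goes from +2.3 kcal/mol to +2.4 kcal/mol, a change of 0.1 kcal/mol.

From 78 reactions of this class 122 pairs were formed and counted: signs aside, the median is 0.9 kcal/mol for a reaction energy's shift and 0.4 kcal/mol for a difference's change, and 0.7 kcal/mol bounds the change in eight pairs out of ten; 107 pairs can be ranked in the gas phase, and in the conductor-like model of toluene the ranking is unchanged in 100, reversed in none and lost, as too close, in 7; this pair was itself counted.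

For a pair of the class that was not counted, no correction is applied: the difference in the gas phase is taken over in the conductor-like model of toluene, and eight times out of ten that misses by 0.7 kcal/mol or less; in 100 of the 107 ranked pairs the lower member stays the same; the 0.4 kcal/mol of a difference compares with 0.9 kcal/mol for a reaction energy on its own: at least double; the 0.7 kcal/mol reflects how the differences scatter, not how accurate the continuum model is.

This pair: a change of 0.1 kcal/mol in the difference, within the 0.7 kcal/mol that covers eight pairs in ten; the fluoro member stays the lower member, in the gas phase and in the conductor-like model of toluene.

How often such an estimate holds was counted on some computed cases of the class; for further cases it may hold less often.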